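Start with the two molecules as drawn, the diazo compound `C[C:8](C)=[N+:6]=[N-:5]` and the alkyne `Clc1cccc(C[C:2]#[CH:1])c1`. In the diazo compound C8 carries two methyl groups and no hydrogen, and it is bonded to N6, which in turn is bonded to the terminal nitrogen N5. N6 bears the formal positive charge and N5 the formal negative charge. In the alkyne the two reacting atoms differ in what they carry: C1 has a single hydrogen, and C2 has a methylene group that leads to a benzene ring with a chlorine atom on it, in the meta position to that methylene group.

The two ends of the diazo compound, C8 and N5, have to bond to the two ends of the triple bond, and a ring of five atoms closes, with N6 in it. There are two ways of pairing these ends. The substituted carbon at nitrogen path is drawn as `C[C:8](C)=[N+:6]=[N-:5].Clc1cccc(C[C:2]#[CH:1])c1>>C[C:8]1(C)[N:6]=[N:5][C:2](Cc2cccc(Cl)c2)=[CH:1]1`: C8-C1 forms and N5-C2 forms. In its product `C[C:8]1(C)[CH:1]=[C:2](Cc2cccc(Cl)c2)[N:5]=[N:6]1` the methylene group stands on the ring carbon next to nitrogen, and C1, with its hydrogen, lies between C2 and C8. The substituted carbon at carbon path is drawn as `C[C:8](C)=[N+:6]=[N-:5].Clc1cccc(C[C:2]#[CH:1])c1>>C[C:8]1(C)[N:6]=[N:5][CH:1]=[C:2]1Cc1cccc(Cl)c1`: C8-C2 forms and N5-C1 forms. In its product `C[C:8]1(C)[N:6]=[N:5][CH:1]=[C:2]1Cc1cccc(Cl)c1` C2, with its methylene group, is bonded directly to C8, with its two methyl groups, and C1 is bonded to N5. On each path C8-N6 drops to a single bond and C1-C2 drops from a triple to a double bond in the same step.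

The fork lies in which alkyne carbon meets C8 and which meets N5. Questions stand open. What happens at each transition state? How high is each barrier? And in what do the two transition states differ?

Take the new bonds next. Bond orders are Wiberg bond orders in the IAO basis, at B3LYP-D3(BJ)/def2-SVP. At each transition state the reacting atoms form a ring of five atoms. How far has each new bond come there?

On the substituted carbon at nitrogen path the new bonds are C8-C1 and N5-C2. C8-C1 stands at 29% of its change in bond order at the transition state of the substituted carbon at nitrogen path, and N5-C2 stands at 21% of its change in bond order.

On the substituted carbon at carbon path the partners are swapped, with C8-C2 and N5-C1 as the new bonds. C8-C2 stands at 28% of its change in bond order at the transition state of the substituted carbon at carbon path, and N5-C1 stands at 25% of its change in bond order.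

How high is the barrier on each path? The level is ωB97M-V/def2-TZVP//B3LYP-D3(BJ)/def2-SVP in the gas phase, the energies are given in electronic energy and a barrier is counted from the separated molecules, unless something else is named. For the pair of paths, from the substituted carbon at carbon path to the substituted carbon at nitrogen path the barrier in electronic energy above the separated molecules at ωB97M-V/def2-TZVP//B3LYP-D3(BJ)/def2-SVP in the gas phase goes down by 1.2 kcal/mol, from 12.7 kcal/mol to 11.5 kcal/mol. As for the verdict, the substituted carbon at nitrogen path is favoured over the substituted carbon at carbon path, of the paths computed.

Where do the two transition states stand along their paths? The transition state is early in both paths.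

Do the two new bonds, taken as a pair, differ between the paths in how far they have come? The mean share of their change in bond order that the two forming bonds have made at the transition state of the substituted carbon at carbon path, 26%, and that at the transition state of the substituted carbon at nitrogen path, 25%, are about the same.

How evenly do the two new bonds of each path grow at the transition state? The measure of that is the synchronicity. The synchronicity at the transition state of the substituted carbon at nitrogen path, 0.84, is smaller than that at the transition state of the substituted carbon at carbon path, 0.94.

What of the products? Both rings hold a nitrogen-nitrogen double bond as drawn, and the two methyl groups stay on C8 in both. The methylene group stands on a ring carbon bonded to N5 in one product and on a ring carbon bonded to C8 in the other. The reaction energy in electronic energy between the separate, relaxed molecules of the two sides at ωB97M-V/def2-TZVP//B3LYP-D3(BJ)/def2-SVP in the gas phase on the substituted carbon at carbon path, -60.8 kcal/mol, and that on the substituted carbon at nitrogen path, -61.7 kcal/mol, are about the same.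

One more reading of the two barriers remains. The barrier in electronic energy above the separated molecules at B3LYP-D3(BJ)/def2-SVP in the gas phase on the substituted carbon at carbon path, 9.4 kcal/mol, and that on the substituted carbon at nitrogen path, 8.4 kcal/mol, are about the same.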